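Begin at the reactant end of the path, before any bond has started to change. Here is the whole step as drawn: `C[C:1](=[O:5])[C:2](C(F)(F)F)=[C:7]=[O:9].CO[C:4]#[CH:3]>>CO[c:4]1[o:5][c:1](C)[c:2](C(F)(F)F)[c:7](=[O:9])[cH:3]1`. As drawn, from left to right, this step is a [4+2] cycloaddition of an alpha-oxoketene with an alkyne to a 4H-pyran-4-one.

What do you have on the left? Two molecules. One is the alpha-oxoketene, `C[C:1](=[O:5])[C:2](C(F)(F)F)=[C:7]=[O:9]`. Follow its chain of atoms from O5 to C7. O5 is double-bonded to C1, a ketone carbon that also carries a methyl group. C1 is single-bonded to C2, and C2 carries the trifluoromethyl group. C2 is double-bonded to C7, the ketene carbon, and C7 is double-bonded in turn to O9. So the chain O5, C1, C2, C7 has four atoms, with a double bond at each end and a single bond in the middle.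

The other molecule is the alkyne, `CO[C:4]#[CH:3]`. A triple bond joins C4 to C3. C4 carries a methoxy group through its oxygen, and C3 carries a hydrogen.

Which bonds must form? Two, and each joins one molecule to the other. O5-C4 forms at one end of the chain, and C7-C3 forms at the other. Which end of the alkyne goes where? The methoxy-bearing C4 goes to the oxygen, O5, and the hydrogen-bearing C3 goes to the ketene carbon, C7. Nothing leaves: every atom on the left stands in the product, `CO[c:4]1[o:5][c:1](C)[c:2](C(F)(F)F)[c:7](=[O:9])[cH:3]1`.

What happens to the bonds already there? Compare the two sides as drawn. O5-C1 drops to a single bond, C1-C2 rises to a double bond, and C2-C7 drops to a single bond. C4-C3 drops to a double bond.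

Now walk round the product: C4, O5, C1, C2, C7, C3 and back to C4. That is a ring of six atoms, and O5 is its one ring oxygen. C4 still bears the methoxy group, C1 the methyl group, C2 the trifluoromethyl group and C3 its hydrogen. C7 is the ring's carbonyl carbon, with O9 outside the ring.

How far have the two new bonds come at the saddle point, and where does this step stand among its class?

How far a bond has come means the share that it has made of its change in Wiberg bond order between the path's two ends; energies are electronic, at B3LYP-D3(BJ)/def2-SVP, in the gas phase, counted from the complex of the two partners. The step has a barrier of 10.5 kcal/mol and a reaction energy of -65.8 kcal/mol. The saddle point in numbers: O5-C4 2.62 Å (bond order 0.03) and C7-C3 2.12 Å (bond order 0.30). At the saddle point the two forming bonds have come 15% of their way on the mean; its class, 292 steps computed alike, has a median of 24%, with eight of ten from 15% to 27%: this step lies at the lower edge of that span, within a point of its end. Cut in two at their median reaction energy, -58.4 kcal/mol, these steps part so: the more downhill half has its saddle points at a median of 23%, the other half at 25%: in this class the bonds have come less far at the saddle points of the more downhill steps; this step is of the more downhill half. Its class beside two others computed alike, in the order of their median reaction energies; each gives that median and the median of how far the bonds have come at the saddle points: this step's class, 292 steps: -58.4 kcal/mol, 24%; a [2+2] cycloaddition of two ketenes to a cyclobutane-1,3-dione, 37 steps: -27.5 kcal/mol, 39%; a [2+2] cycloreversion of a beta-lactone to a ketene and a carbonyl compound, 167 steps: +25.3 kcal/mol, 62%. Of every 100 steps of this step's class 0 have the bond in O5-C4's place further along at the saddle point, 65 the one in C7-C3's place, and in 35 the two are level or no call can be made; in this step C7-C3 is the further along. On a next step of this step's class allow for 9 points to either side of the class's median: eight of ten or more of its steps lie within that; less far the more downhill that next step is.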